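Begin with the ring of five reacting atoms at the transition state, and you can name its members as soon as you have the reaction in front of you: `N#CC[N:5]=[N+:2]=[N-:4].CC/[CH:3]=[CH:9]\C>>CC[C@H:3]1[N:4]=[N:2][N:5](CC#N)[C@H:9]1C`. Which five are they? Three are the nitrogens of the azide chain, N5, N2 and N4, and two are the carbons of the double bond, C3 and C9.

Take the azide partner. N5 carries the side chain, a methylene joined to the cyano group, and you will see that none of those atoms bears a label. N2 in the middle of the chain has the formal plus charge, and N4 at its end has the formal minus charge. Now the other partner. C3 bears the ethyl group and C9 bears the methyl group, each carbon has one hydrogen, and the two groups are drawn cis across C9-C3.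

What has to happen to join these two molecules? The two ends of the azide chain must each find a carbon. N5 takes C9 and N4 takes C3, so N5-C9 forms and N4-C3 forms. Those are the two new bonds. What happens to the old ones? C9-C3 drops to a single bond, and N5-N2 drops to a single bond. N2-N4 is drawn double on both sides of the arrow.

Go round the five-membered ring of the product: C3, N4, N2, N5, C9, and back to C3. N5 now has three single bonds, to N2, to C9 and to the methylene of its side chain. N2 and N4 are neutral, so the drawn product has no formal charge left. C3 keeps its ethyl group and C9 keeps its methyl group. Does anything leave? Nothing does: every atom of both partners stands in the product, and one molecule comes out of two.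

Each number in a solvent rests on single points at the gas-phase geometries, in electronic energy at B3LYP-D3(BJ)/def2-SVP, and is set against the gas phase; the barrier is counted from the complex of the two partners; up to 0.5 kcal/mol counts as about the same. The calculation finds a barrier of 17.7 kcal/mol in the gas phase for this step. Acetonitrile raises the barrier by 0.7 kcal/mol in the conductor-like model and raises it by 0.5 kcal/mol in SMD: the second counts as about the same as in the gas phase. Toluene raises the barrier by 0.4 kcal/mol in the conductor-like model and lowers it by 0.1 kcal/mol in SMD: both count as about the same as in the gas phase. In the conductor-like model the barrier comes out about the same in acetonitrile and in toluene: 0.3 kcal/mol apart. The charges are IAO charges. The labelled atoms, as drawn, are the azide nitrogens N5, N2 and N4 and the double-bond carbons C3 and C9: N5-C9 and N4-C3 form, and N5-N2 and C9-C3 drop to single bonds. Signs aside, the labelled atoms bear 0.27 e less charge at the transition state than at the reactant end of the path. In every 100 steps computed alike whose labelled atoms bear over 0.10 e less charge, signs aside, at the transition state, acetonitrile in the conductor-like model lowers the barrier in 31, raises it in 33 and leaves it about the same in 36: this step belongs to the 33 with the higher barrier; in SMD acetonitrile leaves this step's barrier about the same.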